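The forecaster could see the structures and the bonds that change, and it could see no number of the calculation. Let us put on the board what it had: `CC[CH2:2][C:7](=O)[N-:1][Cl:9]>>CC[CH2:2][N:1]=[C:7]=O.[Cl-:9]`. The step drawn here, read from left to right, is a Hofmann rearrangement of an N-haloamide anion to an isocyanate and a halide ion.

We read the drawing from the left. C7 carries the carbonyl oxygen, the propyl chain through C2, and N1; N1 bears the negative charge and Cl9. On the right, C2 is bonded to N1, C7 stands between N1 and the oxygen in the isocyanate, and Cl9 is a free chloride ion. C2-N1 forms, C2-C7 breaks, N1-Cl9 breaks, and C7-N1 rises to a double bond.

What would somebody make of this with no computer at hand? The forecaster pictured one motion, with chloride leaving N1 and C2 moving from C7 onto N1. It assumed that the anionic nitrogen would weaken the nitrogen-chlorine bond. The forecaster reasoned that a primary alkyl group would offer no lone pair or pi system at C2, so the migration would not be especially easy. The forecaster argued that the strongly exergonic overall change should help, and that the three-centre migration should cost something; it guessed a barrier from that balance. The forecaster reasoned that the breaking of the nitrogen-chlorine bond should lead the process, so that bond should be well stretched at the transition state. It expected C2-C7 to lengthen only modestly, with the alkyl group bridging carbon and nitrogen. The forecaster concluded that chloride should be still some way from gone and the migration part-way along, so the transition state should look central.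

Now we turn to the calculation, and to heights. Barriers are counted from the reactant at its lowest located minimum; unless something else is named they are given in electronic energy, in a conductor-like polarizable continuum model of water, at ωB97X-D/def2-TZVP//B3LYP-D3(BJ)/ma-def2-SVP (with p functions on hydrogen); the geometries were optimised in that medium too. The climb comes out as a barrier of 20.3 kcal/mol in electronic energy above the reactant at its lowest located minimum at ωB97X-D/def2-TZVP//B3LYP-D3(BJ)/ma-def2-SVP (with p functions on hydrogen) in a conductor-like polarizable continuum model of water. The blind forecast of 22.0 kcal/mol for the barrier in electronic energy above the reactant at its lowest located minimum at ωB97X-D/def2-TZVP//B3LYP-D3(BJ)/ma-def2-SVP (with p functions on hydrogen) in a conductor-like polarizable continuum model of water came out 1.7 kcal/mol too high, which counts as a hit. The step as a whole comes with a reaction energy in electronic energy between the separate, relaxed molecules of the two sides at ωB97X-D/def2-TZVP//B3LYP-D3(BJ)/ma-def2-SVP (with p functions on hydrogen) in a conductor-like polarizable continuum model of water that comes to -39.7 kcal/mol.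

What does the top of that climb look like? The optimised structure is a saddle point with a single imaginary frequency of 461i cm-1, and the path runs in one stage. N1-Cl9 makes up 48% of the stretching of the three forming and breaking bonds in the imaginary mode, C2-C7 makes up 28% of the stretching of the three forming and breaking bonds in the imaginary mode, and C2-N1 makes up 25% of the stretching of the three forming and breaking bonds in the imaginary mode.

Take the carbon-carbon link that C2 must give up. The computed structure has a C2-C7 distance of 1.53 Å at the reactant end of the path and a C2-C7 distance of 1.71 Å at the transition state. The forecast of 1.95 Å for C2-C7 came out 0.24 Å too long. The link to chlorine is next. Here we have an N1-Cl9 distance of 1.82 Å at the reactant end of the path and an N1-Cl9 distance of 2.47 Å at the transition state. The forecast of 2.35 Å for N1-Cl9 came out 0.12 Å too short, which counts as a hit. The bond that C2 is making with nitrogen shows a C2-N1 distance of 2.07 Å and a C2-N1 distance of 1.44 Å at the product end of the path.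

Charges and bond orders come next, and both need a convention. By bond order is meant the Wiberg bond order in the IAO basis, by charge the IAO charge, at B3LYP-D3(BJ)/ma-def2-SVP (with p functions on hydrogen). On chlorine we have Cl9 with a charge of -0.16 e at the reactant end of the path and Cl9 with a charge of -0.75 e at the transition state. On the nitrogen we have N1 with a charge of -0.54 e at the reactant end of the path and N1 with a charge of -0.33 e at the transition state. The migrating carbon shows C2 with a charge of -0.27 e at the reactant end of the path and C2 with a charge of -0.19 e at the transition state. The carbonyl carbon shows C7 with a charge of 0.38 e at the reactant end of the path and C7 with a charge of 0.43 e at the transition state.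

How far has each bond come at the top of the climb? We count C2-N1 with a bond order of 0.28, C2-C7 with a bond order of 0.59 and N1-Cl9 with a bond order of 0.29. Beside them stands C7-N1 with a bond order of 1.73. Now the progress of each: C2-N1 has made 27% of its change in bond order, C2-C7 has made 37% of its change in bond order, and N1-Cl9 has made 68% of its change in bond order. On average the three forming and breaking bonds stand at 44% of their change in bond order. The blind forecast that the transition state would be central holds: this is a central transition state.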